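Before any number is trusted, the step has to be looked at as drawn: `C/[CH:8]=[CH:2]/[CH:3]=[CH:6]/Cl.c1coc([CH:5]=[O:7])n1>>C[C@H:8]1[CH:2]=[CH:3][C@@H:6](Cl)[C@H:5](c2ncco2)[O:7]1`. C8 carries a methyl group and is the end of one carbon-carbon double bond; C6 carries a chlorine atom and is the end of the other. C5 is an aldehyde carbon, and it sits on the ring carbon between the oxygen and the nitrogen of a five-membered ring; O7 is the oxygen of that aldehyde. What has to change? C6-C5 forms and C8-O7 forms, and a six-membered ring with one oxygen in it closes in the product. C5-O7 drops to a single bond, as do C6-C3 and C2-C8, and C3-C2 rises to a double bond. The step drawn here, read from left to right, is a hetero-Diels-Alder reaction of a diene with a heterodienophile.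

Where do the structures behind the energies come from? The saddle point and the minima on both sides were optimised at B3LYP-D3(BJ)/def2-SVP in gas phase, and every other level named below is a single point on those geometries. At the saddle point the reacting atoms form a ring of six atoms, and the shape is exo. Two questions stay open. How high is this barrier at each level? And how far does the number differ from one level to the next?

The convention comes here, ahead of any energy: unless something else is named, barriers are counted from the separated molecules and given in electronic energy, in the gas phase, at B3LYP-D3(BJ)/def2-SVP.

What has to be known now is the size and sign of each shift, level by level. In electronic energy in the gas phase, the change from B3LYP-D3(BJ)/def2-SVP to B3LYP-D3(BJ)/def2-TZVP//B3LYP-D3(BJ)/def2-SVP raises the barrier, counted from the separated molecules, by 4.3 kcal/mol. Two further levels share a second functional. For the one, in electronic energy in the gas phase, the change from B3LYP-D3(BJ)/def2-SVP to M06-2X/6-311+G(d,p)//B3LYP-D3(BJ)/def2-SVP raises the barrier, counted from the separated molecules, by 3.8 kcal/mol. For the other, in electronic energy in the gas phase, the change from B3LYP-D3(BJ)/def2-SVP to M06-2X/def2-TZVP//B3LYP-D3(BJ)/def2-SVP raises the barrier, counted from the separated molecules, by 5.9 kcal/mol. A third functional remains, and in electronic energy in the gas phase, the change from B3LYP-D3(BJ)/def2-SVP to PBE0-D3(BJ)/def2-TZVP//B3LYP-D3(BJ)/def2-SVP raises the barrier, counted from the separated molecules, by 1.8 kcal/mol.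

What, then, are the barriers themselves? With the saddle point and the minima on both sides kept as optimised at B3LYP-D3(BJ)/def2-SVP, the barrier in electronic energy above the separated molecules in the gas phase comes to 16.0 kcal/mol at B3LYP-D3(BJ)/def2-SVP, 20.3 kcal/mol at B3LYP-D3(BJ)/def2-TZVP, 19.8 kcal/mol at M06-2X/6-311+G(d,p), 21.9 kcal/mol at M06-2X/def2-TZVP and 17.8 kcal/mol at PBE0-D3(BJ)/def2-TZVP.

And what is the energy change between the two sides of the step? The geometry's own level gives a -25.5 kcal/mol reaction energy at B3LYP-D3(BJ)/def2-SVP in the gas phase, in electronic energy, between the separate, relaxed molecules of the two sides. The next level brings a -18.7 kcal/mol reaction energy at B3LYP-D3(BJ)/def2-TZVP//B3LYP-D3(BJ)/def2-SVP in the gas phase, in electronic energy, between the separate, relaxed molecules of the two sides. Beside it stands a -30.1 kcal/mol reaction energy at M06-2X/6-311+G(d,p)//B3LYP-D3(BJ)/def2-SVP in the gas phase, in electronic energy, between the separate, relaxed molecules of the two sides. Then comes a -27.7 kcal/mol reaction energy at M06-2X/def2-TZVP//B3LYP-D3(BJ)/def2-SVP in the gas phase, in electronic energy, between the separate, relaxed molecules of the two sides. The remaining level brings a -27.9 kcal/mol reaction energy at PBE0-D3(BJ)/def2-TZVP//B3LYP-D3(BJ)/def2-SVP in the gas phase, in electronic energy, between the separate, relaxed molecules of the two sides.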